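`[Pd+:6](<-[OH:5][B-:1](O)(O)[c:4]1ccc(cc1)F)([c:3]1c(C(=O)NC2CCN(CC2)C(C)C)ncc(c1)C(F)(F)F)<-[P:2](C(C)(C)C)(C(C)(C)C)C(C)(C)C`

We begin with the two aryl groups: the fluorophenyl ring hangs on boron, and the pyridine ring, with its trifluoromethyl group and its amide, sits on palladium through C3. Here is the step: `[Pd+:6](<-[OH:5][B-:1](O)(O)[c:4]1ccc(cc1)F)([c:3]1c(C(=O)NC2CCN(CC2)C(C)C)ncc(c1)C(F)(F)F)<-[P:2](C(C)(C)C)(C(C)(C)C)C(C)(C)C>>[Pd:6](<-[OH:5][B:1](O)O)([c:3]1c(C(NC2CCN(C(C)C)CC2)=O)ncc(c1)C(F)(F)F)(<-[P:2](C(C)(C)C)(C(C)(C)C)C(C)(C)C)[c:4]1ccc(cc1)F`. What happens here is an aryl transfer from boron to palladium (a transmetalation). In the starting complex Pd6 holds a positive charge and B1 a negative one, and O5, a hydroxyl oxygen of the borate, links the two. The phosphine is tri-tert-butylphosphine, bound through P2. At the start C4 is bound to B1 and already reaches the fourth site on Pd6. Around B1 we count three oxygens, and all three stay on it to the end. The neural network potential OrbMol v2 gave both energies and geometries.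

The forecaster saw a cationic palladium held to the boronate only through O5, with C4 already leaning in opposite the phosphine, and judged that this ready-made ring of Pd6, O5, B1 and C4 needed little reorganisation. The forecaster reasoned that the borate carbon was strongly nucleophilic and the metal electrophilic, helped further by the electron-poor pyridine ring. The barrier, in this view, was mostly the cost of straining that ring and stretching C4-B1 while the aryl ring tilted, and the fluorine para to C4 took away little nucleophilicity. The forecaster called the step clearly downhill, as charge separation collapsed in the gas phase, a strong metal-aryl bond formed and neutral boric acid stayed behind as a weakly bound oxygen ligand. Part of that gain, the forecaster allowed, went back in placing the aryl opposite the strongly donating phosphine, beside the other aryl. The saddle point was placed early to middling, with Pd6-C4 already a little longer than its final value and C4-B1 only partly stretched.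

Now we open the calculation and walk the path. The potential imitates ωB97M-V in def2-TZVPD. The bond Pd6-C4 is completed, and C4-B1 is lost. Around Pd6, C4 faces P2 and O5 faces C3 at the saddle point. Pd6-C4 is 2.38 Å in the form it leaves, 2.15 Å at the transition state and 2.03 Å in the form it reaches. The guess for the forming bond at the transition state, 2.22 Å, ended up 0.07 Å too long. In the form it leaves C4-B1 is 1.65 Å, at the transition state 1.99 Å. The guess of 1.86 Å for the breaking bond at the transition state proved 0.13 Å too short. Pd6-O5 is 2.13 Å in the form it leaves and 2.17 Å in the transition structure. In the form it leaves the angle C4-Pd6-O5 is 69°, at the saddle point 79°, in the form it reaches 84°. In the form it leaves the angle C3-Pd6-O5 is 166°, at the saddle point 163°, in the form it reaches 163°. The total of the angles between the oxygens at B1 moves from 329° through 342° in the transition state to 360°.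

We set the geometry aside and turn to energy. Gas-phase electronic energy is meant, counted from the first minimum. We find a climb of 10.7 kcal/mol to the saddle point. The path started from a single starting conformer. On the barrier the forecaster offered 8.0 kcal/mol, which is 2.7 kcal/mol too low. The path also gives a return barrier of 12.8 kcal/mol. The end lies 2.1 kcal/mol below the start. The guess of -17.0 kcal/mol for the end minus the start ended up 14.9 kcal/mol too low. Just this one step of the cycle was computed.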